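`C[C:8]1=[CH:6]C[CH:1]=[CH:2]1.O=[N+]([O-])[C:7]#[C:9]C(F)(F)F>>C[C:8]1=[CH:2][C@@H:1]2C[C@H:6]1[C:9](C(F)(F)F)=[C:7]2[N+](=O)[O-]`

`Cl[C:8]1=[CH:6]C[CH:1]=[CH:2]1.O=[N+]([O-])[C:7]#[C:9]C(F)(F)F>>O=[N+]([O-])[C:7]1=[C:9](C(F)(F)F)[C@H:6]2C[C@@H:1]1[CH:2]=[C:8]2Cl`

The two reactions shown share their class: either one, taken from left to right as drawn, is a Diels-Alder reaction with an alkyne as the dienophile.

The single change between the two structures is the group on C8: the methyl member carries a methyl group there, the chloro member a chlorine atom. The left-hand side of each reaction holds two separate molecules. One is a five-membered carbon ring with the double bonds C6-C8 and C2-C1, in which C8 is joined to C2 and a methylene carbon links C6 to C1. The other is an alkyne with a triple bond C9-C7, where C7 bears the nitro group and C9 the trifluoromethyl group. The right-hand side holds one bicyclic molecule: a six-membered ring runs through C1, C2, C8, C6, C9 and C7, and the methylene carbon bridges C1 and C6. In both reactions, the new bonds are C6-C9 and C1-C7. C6-C8 and C2-C1 each drop to a single bond, C8-C2 rises to a double bond, and C9-C7 drops to a double bond. On the left-hand side, the changed group stands on C8, an atom of the double bond C6-C8. This places it next to C6, which carries the new bond to C9, while C1 lies two bonds from C8, through C2. On the right-hand side, the group stands on C8 as an atom of the double bond C8-C2, with C6 as its neighbour.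

One definition serves both members: right-hand side less left-hand side, taken between the separate, relaxed molecules of the two sides; reaction energies are ranked with their signs, the more negative being the lower, and not ranked at 1.0 kcal/mol or less apart; neither the kind of energy nor the medium changes: each number is an electronic reaction energy in the gas phase; the four numbers rest on the structures optimised at B3LYP-D3(BJ)/def2-SVP.

The methyl member has a reaction energy of -57.0 kcal/mol at M06-2X/def2-TZVP, the chloro member one of -54.2 kcal/mol; the difference comes to 2.8 kcal/mol, and the lower value belongs to the methyl member.

The reaction energies at ωB97M-V/def2-TZVP are -60.7 kcal/mol (the methyl member) and -58.0 kcal/mol (the chloro member): a difference of 2.7 kcal/mol, and the methyl member lies lower.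

Subtracting the methyl member's reaction energy from the chloro member's gives the energy of a formal exchange: the chloro member's reaction forwards, the methyl member's backwards.

From M06-2X/def2-TZVP to ωB97M-V/def2-TZVP, -3.7 kcal/mol is the shift of the methyl member's reaction energy and -3.8 kcal/mol that of the chloro member's; with its sign, the difference is +2.8 kcal/mol before and +2.7 kcal/mol after the change, 0.1 kcal/mol apart.

In this class, where 112 pairs of 157 reactions are counted, signs aside, the median is 3.9 kcal/mol for a reaction energy's shift and 0.2 kcal/mol for a difference's change, and 0.5 kcal/mol bounds the change in eight pairs out of ten; 89 pairs can be ranked at M06-2X/def2-TZVP, and at ωB97M-V/def2-TZVP the ranking is unchanged in 83, reversed in none and lost, as too close, in 6; this pair is one of the pairs counted for the class.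

For a pair of the class that was not counted, estimate the difference at ωB97M-V/def2-TZVP by the one at M06-2X/def2-TZVP; eight times out of ten the two lie within 0.5 kcal/mol; the lower member stays the lower in 83 of 89 pairs that can be ranked; a difference changes by 0.2 kcal/mol in the median, a reaction energy on its own shifts by 3.9 kcal/mol: at least twice as much; the counts compare one setting with the other and give no verdict on either level.

This pair's own difference changes by 0.1 kcal/mol between the two settings, within the rule's 0.5 kcal/mol; the ranking is the same both times: the methyl member lies lower at M06-2X/def2-TZVP and at ωB97M-V/def2-TZVP.

How often such an estimate holds was counted on some computed cases of the class; for further cases it may hold less often.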